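The question is how high the barrier of this step is, and by how much that number differs from one level of theory to the next.

In `C[SiH2:6][CH2:5]/[CH:9]=[CH:7]/c1cccnc1>>C[SiH2:6][C@@H:7](c1cccnc1)[CH:9]=[CH2:5]`, the bond Si6-C7 has to be made and the bond Si6-C5 has to be broken. On the left, Si6 carries a methyl group and is bonded to the methylene carbon C5, while C9 and C7 are the two carbons of the double bond and C7 carries the pyridine ring. On the right, Si6 is bonded to C7, which still carries the ring. C5-C9 rises to a double bond and C9-C7 drops to a single bond. The silicon atom has thus passed from one end of the three-carbon chain to the other. The step drawn here, read from left to right, is a 1,3-silyl shift of an allylsilane.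

The saddle point and the minima on both sides were optimised at B3LYP-D3(BJ)/def2-SVP, and every other level named below is a single point on those structures. How high is the barrier at the level of the geometry, what is the reaction energy there, and what does each other level give? What follows is electronic energy at B3LYP-D3(BJ)/def2-SVP in the gas phase, with each barrier counted from the reactant at its lowest located minimum, wherever nothing else is named. The calculation gives a 48.7 kcal/mol barrier at B3LYP-D3(BJ)/def2-SVP in the gas phase, in electronic energy, above the reactant at its lowest located minimum. With it goes a reaction energy of 6.1 kcal/mol at B3LYP-D3(BJ)/def2-SVP in the gas phase, in electronic energy, between the reactant and the product, each at its lowest located minimum.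

What comes of a change in the basis set alone, to B3LYP-D3(BJ)/6-31G(d)? This single point yields a 49.1 kcal/mol barrier at B3LYP-D3(BJ)/6-31G(d)//B3LYP-D3(BJ)/def2-SVP in the gas phase, in electronic energy, above the reactant at its lowest located minimum. Beside it stands a reaction energy of 6.0 kcal/mol at B3LYP-D3(BJ)/6-31G(d)//B3LYP-D3(BJ)/def2-SVP in the gas phase, in electronic energy, between the reactant and the product, each at its lowest located minimum. In electronic energy in the gas phase, the change from B3LYP-D3(BJ)/def2-SVP to B3LYP-D3(BJ)/6-31G(d)//B3LYP-D3(BJ)/def2-SVP moves the barrier, counted from the reactant at its lowest located minimum, by 0.4 kcal/mol: the two values count as about the same.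

Now a different name altogether: what does M06-2X/6-311+G(d,p) give? Its single point yields a 47.6 kcal/mol barrier at M06-2X/6-311+G(d,p)//B3LYP-D3(BJ)/def2-SVP in the gas phase, in electronic energy, above the reactant at its lowest located minimum. The step then carries a reaction energy of 4.2 kcal/mol at M06-2X/6-311+G(d,p)//B3LYP-D3(BJ)/def2-SVP in the gas phase, in electronic energy, between the reactant and the product, each at its lowest located minimum. In electronic energy in the gas phase, the change from B3LYP-D3(BJ)/def2-SVP to M06-2X/6-311+G(d,p)//B3LYP-D3(BJ)/def2-SVP lowers the barrier, counted from the reactant at its lowest located minimum, by 1.1 kcal/mol.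

And ωB97M-V/def2-TZVP? Here the saddle point comes out with a 48.4 kcal/mol barrier at ωB97M-V/def2-TZVP//B3LYP-D3(BJ)/def2-SVP in the gas phase, in electronic energy, above the reactant at its lowest located minimum. Beside that barrier stands a reaction energy of 4.2 kcal/mol at ωB97M-V/def2-TZVP//B3LYP-D3(BJ)/def2-SVP in the gas phase, in electronic energy, between the reactant and the product, each at its lowest located minimum. In electronic energy in the gas phase, the change from B3LYP-D3(BJ)/def2-SVP to ωB97M-V/def2-TZVP//B3LYP-D3(BJ)/def2-SVP moves the barrier, counted from the reactant at its lowest located minimum, by 0.3 kcal/mol: the two values count as about the same.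

What do ωB97X-D/6-311+G(d,p) and ωB97X-D/def2-TZVP, the two that remain, give? Taking them in that order, the saddle point has a 50.7 kcal/mol barrier at ωB97X-D/6-311+G(d,p)//B3LYP-D3(BJ)/def2-SVP in the gas phase, in electronic energy, above the reactant at its lowest located minimum. The step has a reaction energy of 4.5 kcal/mol at ωB97X-D/6-311+G(d,p)//B3LYP-D3(BJ)/def2-SVP in the gas phase, in electronic energy, between the reactant and the product, each at its lowest located minimum. In electronic energy in the gas phase, the change from B3LYP-D3(BJ)/def2-SVP to ωB97X-D/6-311+G(d,p)//B3LYP-D3(BJ)/def2-SVP raises the barrier, counted from the reactant at its lowest located minimum, by 2.0 kcal/mol. The last single point yields a 49.2 kcal/mol barrier at ωB97X-D/def2-TZVP//B3LYP-D3(BJ)/def2-SVP in the gas phase, in electronic energy, above the reactant at its lowest located minimum. With it goes a reaction energy of 5.1 kcal/mol at ωB97X-D/def2-TZVP//B3LYP-D3(BJ)/def2-SVP in the gas phase, in electronic energy, between the reactant and the product, each at its lowest located minimum. In electronic energy in the gas phase, the change from B3LYP-D3(BJ)/def2-SVP to ωB97X-D/def2-TZVP//B3LYP-D3(BJ)/def2-SVP moves the barrier, counted from the reactant at its lowest located minimum, by 0.5 kcal/mol: the two values count as about the same.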